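Two ring carbons carry the substituents in the reaction as drawn, `C[O:8][C@H:9]1N[CH2:5][C@:2]1(C)O>>C[O:8][C@@:2](C)(O)[C@H:9]1N[CH2:5]1`: C9 bears the methoxy group through O8 and one hydrogen, and C2 bears a methyl group and a hydroxy group. A carbon-carbon bond forms, a carbon-oxygen bond forms, a carbon-carbon bond breaks and a carbon-oxygen bond breaks: this pattern the step shares with the other members of its class, steps that start from one molecule, all from two public data sets, all recomputed alike. For the class it counts which bonds change and which of them share an atom, nothing else in the molecule; no member has more than 10 non-hydrogen atoms.

The reactant is a saturated four-membered ring of C2, C5, C9 and one nitrogen; that nitrogen carries a hydrogen and stands between the methylene carbon C5 and C9. C9 holds both a nitrogen and an oxygen, while C2, the ring neighbour of C5 and of C9, holds its hydroxy oxygen and three carbons. C2-C5 breaks and C9-C5 forms, which moves the methylene carbon C5 from C2 to C9. C9-O8 breaks and C2-O8 forms, which moves the methoxy group from C9 to C2. At the saddle point the reacting atoms C2, C5, C9 and O8 form a ring of four atoms. New in the product `C[O:8][C@@:2](C)(O)[C@@H:9]1[CH2:5]N1` is a three-membered ring of C5, C9 and the nitrogen; C9 now bears C2 outside that ring, and C2 bears O8, the hydroxy oxygen and the methyl group.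

Electronic energies in the gas phase, barriers from the minimum at the reactant end of the path; both levels on geometries from B3LYP-D3(BJ)/def2-SVP. At B3LYP/def2-SVP this step's barrier is 83.9 kcal/mol, at B3LYP-D3(BJ)/def2-SVP 83.8 kcal/mol: a move by -0.1 kcal/mol. Its class, 95 steps computed alike, has a median of -0.6 kcal/mol for that change, with eight of ten from -1.2 kcal/mol to 0.0 kcal/mol: this step lies inside that span. The barrier at B3LYP/def2-SVP with the class's median added came within 0.6 kcal/mol of the barrier at B3LYP-D3(BJ)/def2-SVP in eight of ten or more of these steps: allow for as much on a next step of the class. Taken as it is, this step's barrier at B3LYP/def2-SVP misses the one at B3LYP-D3(BJ)/def2-SVP by 0.1 kcal/mol; once the median is added the distance is 0.5 kcal/mol (the sum: 83.3 kcal/mol): within the allowance; for this one step adding the median widens the miss. This step is itself among the 95 steps counted.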